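The reactant end of the path is the diazirine `CC(C)(C)C[C@:9]1(F)[N:6]=[N:7]1`, which holds a three-membered ring. The ring atoms are C9, N6 and N7. C9 bears a fluorine atom and a methylene group, and the methylene group bears a tert-butyl group, so C9 has four bonds, two inside the ring and two outside it. N6 and N7 are joined to each other by a double bond, and neither nitrogen carries a further substituent.

The reaction as drawn is `CC(C)(C)C[C@:9]1(F)[N:6]=[N:7]1>>CC(C)(C)C[C:9]F.[N:6]#[N:7]`. As drawn, from left to right, this step is a loss of dinitrogen from a diazirine to a carbene. Two bonds break, C9-N6 and C9-N7. The fluorine atom and the methylene group stay on C9, so `CC(C)(C)C[C:9]F` has two bonds at C9. N6 and N7 leave as `N#N`, drawn with a triple bond between them. The tert-butyl group takes no part in the drawn changes. The drawing carries neither distances nor energies, and these have to come from the calculation along the path between the two ends.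

For the numbers that come, read every energy as electronic energy at B3LYP-D3(BJ)/def2-SVP in the gas phase unless the sentence names something else, and every barrier as measured from the minimum at the reactant end of the path. Throughout, the bond orders are of Wiberg's kind, in the IAO basis.

Along the path, the two distances to watch are C9-N6 and C9-N7, each running from C9 to a ring nitrogen. Once 24% of the stretch of the path in which the bonds change lies behind, the electronic energy at B3LYP-D3(BJ)/def2-SVP in the gas phase has come to 35.7 kcal/mol above the minimum at the reactant end of the path; C9-N6 measures 1.95 Å (bond order 0.63), C9-N7 measures 1.67 Å (0.76).

The saddle point comes next on the path. Where does the transition state lie? The transition state comes at 30% of the stretch of the path in which the bonds change. How high does it stand? The calculation finds a barrier above the minimum at the reactant end of the path, in electronic energy at B3LYP-D3(BJ)/def2-SVP in the gas phase that comes to 36.6 kcal/mol. Beside it stands a barrier above the minimum at the reactant end of the path, in electronic energy at ωB97M-V/def2-TZVP//B3LYP-D3(BJ)/def2-SVP in the gas phase that comes to 36.8 kcal/mol. How far have the bond changes come at that point? Judged by how far the bond changes have come at the transition state, 38% on average (under 40% early, over 60% late), the transition state is early; the per cent of the stretch says where it lies on the way, which is another measure. Along the path the bonds change in one stage.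

Then the look returns to C9, N6 and N7 on the product side of the transition state, where C9-N6 and C9-N7 are again the two distances to read. Once 98% of the stretch of the path in which the bonds change lies behind, the electronic energy at B3LYP-D3(BJ)/def2-SVP in the gas phase has come to 18.0 kcal/mol above the minimum at the reactant end of the path; C9-N6 measures 2.76 Å (bond order 0.04), C9-N7 measures 2.54 Å (0.06). The point at 98% of that stretch is not the path's end: its energy stands 5.8 kcal/mol above the minimum at the product end of the path. The calculation gives a 12.2 kcal/mol reaction energy between the minima at the two ends of the path, in electronic energy at B3LYP-D3(BJ)/def2-SVP in the gas phase. On the same geometries the more reliable ωB97M-V/def2-TZVP gives this step a reaction energy of +5.9 kcal/mol.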